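`CC(C)(C)/[CH:1]=[N+:6](/C)[O-:4].C1[CH:2]=[CH:5]1>>CC(C)(C)[C@@H:1]1[N:6](C)[O:4][C@@H:5]2C[C@H:2]12`

`C/[CH:1]=[N+:6](/C)[O-:4].C1[CH:2]=[CH:5]1>>C[C@H:1]1[N:6](C)[O:4][C@H:5]2C[C@@H:2]12`

Each of the two reactions drawn here, read from left to right, is a 1,3-dipolar cycloaddition of a nitrone to an alkene.

The single change between the two structures lies on C1 of the nitrone: the tert-butyl member carries a tert-butyl group there, the methyl member a methyl group. Everything else is common to both. Each nitrone contains a chain of three atoms, C1, N6 and O4, with a double bond C1-N6, a formal positive charge on N6 and a formal negative charge on O4. C1 also bears one hydrogen, and N6 bears a methyl group of its own. The partner in both members is cyclopropene, a three-membered ring of C2, C5 and a methylene carbon, with the double bond between C2 and C5. Two bonds form: C1-C2 and O4-C5. C1-N6 drops to a single bond, and so does C2-C5; no bond breaks as drawn. The changed group stands directly on C1, an atom that takes on a new bond. Each product is a neutral bicycle: a five-membered ring of C1, N6, O4, C5 and C2 shares the C2-C5 bond with a three-membered ring that retains the methylene carbon.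

Both kinds of energy are computed on one set of geometries, optimised at B3LYP-D3(BJ)/def2-SVP, with the harmonic frequencies from there; the barriers are given at B3LYP-D3(BJ)/def2-SVP, in the gas phase, all of them; a barrier means, for both members, the height above the separated molecules; which barrier is the lower is said only for gaps over 1.0 kcal/mol; 298.15 K and 1 atm, ideal gas, are the conditions of the free energies; from two separated molecules a barrier in free energy also counts the free motion that is lost when the two move as one at the saddle point, which the electronic energy leaves out. Each member's transition state is the exo one; the endo paths are not compared here.

The tert-butyl member's barrier stands at 9.4 kcal/mol and the methyl member's at 4.3 kcal/mol in electronic energy, a gap of 5.1 kcal/mol with the methyl member as the lower.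

In free energy one finds a barrier of 23.0 kcal/mol for the tert-butyl member and of 18.2 kcal/mol for the methyl member: the two lie 4.8 kcal/mol apart, and the methyl member has the lower barrier.

The barriers move by +13.6 kcal/mol for the tert-butyl member and by +13.9 kcal/mol for the methyl member between electronic energy and free energy; with its sign, as the methyl member's barrier less the tert-butyl member's, the gap reads -5.1 kcal/mol and then -4.8 kcal/mol: a move of 0.3 kcal/mol.

With 211 pairs of 286 reactions of this class counted, a single barrier moves by a median of 14.6 kcal/mol, the gap of a pair by a median of 0.5 kcal/mol, signs left aside; eight of ten gaps stay within 0.8 kcal/mol; of the 136 pairs whose gap is called in electronic energy, the order in free energy is the same in 116, the reverse in none and too close to call in 20; this pair is among those counted.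

As for a further pair of this class, carry the gap over from electronic energy to free energy unchanged and allow 0.8 kcal/mol, which covers eight cases of ten; a single barrier is another matter: its median move, 14.6 kcal/mol, is at least twice the gap's, 0.5 kcal/mol; how true the harmonic treatment is lies outside these numbers.

This pair's own move of the gap, 0.3 kcal/mol, lies within the 0.8 kcal/mol that covers eight cases of ten; the order of the two holds, with the methyl member the lower in electronic energy as in free energy.

How often such an estimate holds was counted on some computed cases of the class; for further cases it may hold less often.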